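`C[C:1]#[C:2]C.CC(C)[S:6][OH:4]>>CC(C)[S@@:6](/[C:2](C)=[CH:1]/C)=[O:4]`

`C[C:1]#[C:2]C.Fc1c(F)c(F)c([S:6][OH:4])c(F)c1F>>C/[CH:1]=[C:2](\C)[S@:6](c1c(F)c(F)c(F)c(F)c1F)=[O:4]`

The two reactions drawn here belong to one class: read from left to right, each is a syn addition of a sulfenic acid to an alkyne over five centres, giving the vinyl sulfoxide.

The single change between the two structures is the group on S6: an isopropyl group in the isopropyl member, a pentafluorophenyl group in the pentafluorophenyl member. Everything else in the drawings is shared. The alkyne is the same in each: C1 and C2 joined by the triple bond, one methyl on each. The partner is the sulfenic acid, with S6 bonded to the varied group and to O4, and O4 bearing H4. In the isopropyl member, S6 is attached to the central carbon of a three-carbon unit. In the pentafluorophenyl member, S6 is attached to a carbon of a six-membered ring, and the other five ring carbons each carry a fluorine. Bond changes, the same for both members: C1-H4 forms, C2-S6 forms, O4-H4 breaks. C1-C2 is drawn triple on the left and double on the right. Worth noting where the varied group sits: directly on S6, an atom that gains a bond, with no atom of the group itself in a bond that forms or breaks. Products: vinyl sulfoxides. C2 carries S6 and a methyl, C1 carries the former H4 and a methyl, and S6 bears the varied group, C2 and a doubly bonded O4.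

A gap is called only where it is larger than 1.0 kcal/mol; the level B3LYP-D3(BJ)/def2-SVP and the gas phase apply to every barrier here; for either member a barrier is the height above the separated molecules; one set of geometries, from B3LYP-D3(BJ)/def2-SVP, serves both kinds of energy, and the harmonic frequencies come from there too; to get the zero-point-corrected energy, the harmonic vibrations' zero-point energy is added to the electronic energy. The barriers in electronic energy are 11.5 kcal/mol for the isopropyl member and 12.9 kcal/mol for the pentafluorophenyl member; between the two lies a gap of 1.4 kcal/mol, the isopropyl member being the lower. In the zero-point-corrected energy the barrier is 10.1 kcal/mol for the isopropyl member and 11.2 kcal/mol for the pentafluorophenyl member: the isopropyl member has the lower barrier, by 1.1 kcal/mol. The barriers move by -1.4 kcal/mol for the isopropyl member and by -1.7 kcal/mol for the pentafluorophenyl member between electronic energy and the zero-point-corrected energy; taken as the pentafluorophenyl member's barrier less the isopropyl member's, the gap is +1.4 kcal/mol in electronic energy and +1.1 kcal/mol in the zero-point-corrected energy, a move of 0.3 kcal/mol. With 208 pairs of 166 reactions of this class counted, the median size of a barrier's move is 1.3 kcal/mol, that of a gap's move 0.2 kcal/mol; 0.4 kcal/mol or less is the move of eight gaps in ten; 96 of the pairs have a gap that is called in electronic energy: in the zero-point-corrected energy the order is kept in 91 of these, turned round in none and too close to call in 5; this pair is one of those counted. If a further pair of this class is in question, take the gap in electronic energy as the estimate of the gap in the zero-point-corrected energy, usually to within 0.4 kcal/mol; a single barrier is another matter: its median move, 1.3 kcal/mol, is at least twice the gap's, 0.2 kcal/mol; how true the harmonic treatment is lies outside these numbers. With 0.3 kcal/mol, the move of this pair's gap lies within the allowance of 0.4 kcal/mol; the order of the two holds, with the isopropyl member the lower in electronic energy as in the zero-point-corrected energy.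

How often such an estimate holds was counted on some computed cases of the class; for further cases it may hold less often.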